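`C=C/[CH:3]=[N+:4](/C)[CH2-:9].FC(F)(F)[CH:5]=[CH2:6]>>C=C[C@@H:3]1[N:4](C)[CH2:9][C@H:5](C(F)(F)F)[CH2:6]1`

`CC(=O)/[CH:3]=[N+:4](/C)[CH2-:9].FC(F)(F)[CH:5]=[CH2:6]>>CC(=O)[C@H:3]1[N:4](C)[CH2:9][C@@H:5](C(F)(F)F)[CH2:6]1`

The pair shown is made of two reactions of a single class: from left to right as drawn, a 1,3-dipolar cycloaddition of an azomethine ylide to an alkene each time.

A single group separates the two structures: the vinyl member carries a vinyl group on C3 where the acetyl member carries an acetyl group. The left-hand side of each reaction holds two separate molecules. One is an azomethine ylide with a double bond C3-N4, a formal positive charge on N4, which also bears a methyl group, and a formal negative charge on the methylene end C9. The other is an alkene with a double bond C6-C5, the trifluoromethyl group on C5 and C6 as a methylene end. The right-hand side of each reaction is one molecule, a five-membered ring of C3, N4, C9, C5 and C6 in that order, with both formal charges gone. In both members two bonds form: C3-C6 and C9-C5. The double bonds C3-N4 and C6-C5 each drop to a single bond. The changed group stands directly on C3 on both sides: on the left-hand side on a carbon of the double bond C3-N4, on the right-hand side on the ring carbon that has the new bond C3-C6.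

The reaction energies compared are electronic ones, from the single level B3LYP-D3(BJ)/def2-SVP; both reaction energies are defined alike: the difference between the separate, relaxed molecules of the two sides, with the left-hand side subtracted; the same structures, those optimised in the gas phase, are used in both media; two reaction energies within 1.0 kcal/mol of each other are too close to call; otherwise the more negative one is named as the lower.

Taken in the gas phase, the reaction energy is -65.1 kcal/mol in the vinyl member's case and -53.2 kcal/mol in the acetyl member's; the vinyl member's reaction energy is the lower of the two, by 11.9 kcal/mol.

The vinyl member has a reaction energy of -62.1 kcal/mol in a conductor-like polarizable continuum model of acetonitrile, the acetyl member one of -49.6 kcal/mol: the vinyl member is lower in reaction energy by 12.5 kcal/mol.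

On paper, the acetyl member's reaction forwards and the vinyl member's backwards add up to an exchange, whose energy is the acetyl member's reaction energy less the vinyl member's.

Putting the conductor-like model of acetonitrile in place of the gas phase shifts the vinyl member's reaction energy by +3.0 kcal/mol and the acetyl member's by +3.6 kcal/mol; with its sign, the difference is +11.9 kcal/mol before and +12.5 kcal/mol after the change, 0.6 kcal/mol apart.

For this class the count runs over 381 pairs, which draw on 354 reactions: signs aside, the median is 4.3 kcal/mol for a reaction energy's shift and 0.5 kcal/mol for a difference's change, and 1.0 kcal/mol bounds the change in eight pairs out of ten; 298 pairs can be ranked in the gas phase, and in the conductor-like model of acetonitrile the ranking is unchanged in 280, reversed in none and lost, as too close, in 18; this pair is part of that count.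

For a pair of the class that was not counted, take the difference as it stands in the gas phase and use that value in the conductor-like model of acetonitrile: eight pairs out of ten stay within 1.0 kcal/mol; the ranking is kept in 280 of 298 ranked pairs; for a single reaction energy the median shift is 4.3 kcal/mol, two times the difference's 0.5 kcal/mol or more; agreement between the two settings is counted; the accuracy of the continuum model is a separate matter.

This pair: a change of 0.6 kcal/mol in the difference, within the 1.0 kcal/mol that covers eight pairs in ten; in the gas phase as in the conductor-like model of acetonitrile, the lower reaction energy belongs to the vinyl member.

How often such an estimate holds was counted on some computed cases of the class; for further cases it may hold less often.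

On the same geometries the more reliable ωB97M-V/def2-TZVP gives gas-phase reaction energies of -72.9 kcal/mol for the vinyl member and -58.4 kcal/mol for the acetyl member.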